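Start with what sits on the reacting atoms in `C[C:3](Cl)=[C:9]=O.CC(F)=[C:8]=[O:1]>>C/C(F)=[C:8]1\[C@@:3](C)(Cl)[C:9](=O)[O:1]1`. On the left, C3 carries a methyl group and a chlorine, and it is double-bonded to C9, which is in turn double-bonded to an oxygen. The second molecule is built the same way: a carbon with a methyl group and a fluorine is double-bonded to C8, and C8 is double-bonded to O1. On the right stands one molecule with a four-membered ring. Its ring atoms are C3, C9, O1 and C8. C3 still bears its methyl group and its chlorine, and it now has two ring bonds as well. C9 keeps its other oxygen as a carbonyl group. C8 stays double-bonded to the carbon with the fluorine and the methyl group, and that double bond lies outside the ring. To get from left to right, two new bonds are needed, C3-C8 and C9-O1, while C3-C9 drops to a single bond and C8-O1 drops to a single bond.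

As drawn, from left to right, this step is a [2+2] cycloaddition of two ketenes to a 4-alkylidene beta-lactone (the diketene type).

From these structures the forecaster reasoned that C3 would attack C8 as a carbon nucleophile. The forecaster thought that C8 was the most electrophilic site of its ketene, lying between O1 and the substituted alkene carbon. Once C3 was bonded to C8, O1 should carry negative charge and swing onto C9. The forecaster concluded that the carbon-carbon bond would lead and the carbon-oxygen closure would follow. It pictured a shallow zwitterion-like stretch ahead of ring closure, and it expected a two-stage profile through a single transition state. Building a quaternary carbon at C3 against a fully substituted C8 should cost energy, and the forecaster put a figure on the barrier from that. The transition state should be central, with the carbon-carbon distance clearly shortened and O1 still away from C9.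

Now to the path itself, walked from the reactant end. What I want from it is plain: how high the top is, where it sits, and in what order the two bonds get made. What follows is electronic energy at B3LYP-D3(BJ)/def2-SVP in the gas phase wherever nothing else is named, with each barrier counted from the complex of the two partners. Bond orders are Wiberg bond orders in the IAO basis.

Begin with the two pairs of atoms that have to join, C3 with C8 and C9 with O1. 2% into the stretch of the path in which the bonds change, the electronic energy at B3LYP-D3(BJ)/def2-SVP in the gas phase stands at 10.4 kcal/mol above the complex of the two partners; C3-C8 is 2.50 Å long (bond order 0.09), C9-O1 is 2.67 Å long (0.02).

Where, then, is the top of the climb? The transition state lies at 29% of the stretch of the path in which the bonds change. Look at the same two pairs of atoms there. 29% into the stretch of the path in which the bonds change, the electronic energy at B3LYP-D3(BJ)/def2-SVP in the gas phase stands at 17.7 kcal/mol above the complex of the two partners; C3-C8 is 1.95 Å long (bond order 0.43), C9-O1 is 2.44 Å long (0.10).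

How high is that top? The climb comes out as a 17.7 kcal/mol barrier in electronic energy above the complex of the two partners at B3LYP-D3(BJ)/def2-SVP in the gas phase. Beside it stands an 18.9 kcal/mol barrier in electronic energy above the complex of the two partners at ωB97M-V/def2-TZVP//B3LYP-D3(BJ)/def2-SVP in the gas phase. On the height, the blind forecast of 24.0 kcal/mol for the barrier in electronic energy above the complex of the two partners at B3LYP-D3(BJ)/def2-SVP in the gas phase lies 6.3 kcal/mol over the calculated value. The blind forecast that the transition state would be central does not hold: judged by how far the bond changes have come, the transition state is early.

Next comes the question of sequence: at what point on the path does each new bond get made? C3-C8 is half changed at 32% of the stretch of the path in which the bonds change. C9-O1 is half changed at 64% of that stretch. At the transition state, C9-O1 is less advanced than C3-C8. Turning to the two bonds in turn, the blind forecast that C3-C8 would change before C9-O1 along the path holds: along the path C9-O1 lags behind C3-C8. The forecast that the path would run in two stages does not hold: the path has a single stage.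

One more look at the ring atoms remains, at the close of the stretch in which the bonds change. 100% into the stretch of the path in which the bonds change, the electronic energy at B3LYP-D3(BJ)/def2-SVP in the gas phase stands at 24.7 kcal/mol below the complex of the two partners; C3-C8 is 1.52 Å long (bond order 0.96), C9-O1 is 1.41 Å long (0.94).

At 100% of that stretch the path is not yet at its end: the energy there lies 16.4 kcal/mol above the minimum at the product end of the path. The step as a whole comes with a reaction energy in electronic energy between the minima at the two ends of the path at B3LYP-D3(BJ)/def2-SVP in the gas phase that comes to -41.1 kcal/mol.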